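What does the step `N#Cc1ccc([C@@:8]2(c3ccccc3)[CH2:5][C:2](=O)[O:7]2)cc1>>N#Cc1ccc([C:8](c2ccccc2)=[CH2:5])cc1.O=[C:2]=[O:7]` do to its labelled atoms, and what sits at each of them?

Two aryl groups sit on C8 of the reactant `N#Cc1ccc([C@@:8]2(c3ccccc3)[CH2:5][C:2](=O)[O:7]2)cc1`: a phenyl ring and a para-cyanophenyl ring, whose cyano group stands opposite the ring carbon bonded to C8. As drawn, from left to right, this step is a loss of carbon dioxide from a beta-lactone ([2+2] cycloreversion to an alkene).

The reactant is a lactone with a four-membered ring. Besides its two aryl groups, C8 bears O7 and C5; with four different substituents it is a stereocentre, drawn with a defined configuration. C5 is a methylene carbon with two hydrogens, and its other ring partner is C2. C2 is the carbonyl carbon of the lactone, with an exocyclic oxygen attached by a double bond. O7 is the ester oxygen, singly bonded to both C2 and C8.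

Two bonds break, C5-C2 and C8-O7, and these two share no atom. C5-C8 rises to a double bond, and O7-C2 rises to a double bond. The piece that contains C8 and C5 is the alkene `[CH2:5]=[C:8](c1ccccc1)c1ccc(C#N)cc1`, a terminal methylene group double-bonded to a carbon that bears the two aryl groups, and C8 is no longer a stereocentre there. The piece that contains C2, O7 and the carbonyl oxygen is carbon dioxide, `O=[C:2]=[O:7]`, in which C2 has a double bond to each oxygen.

As its zero a barrier has the reactant at its lowest located minimum; one level serves throughout, B3LYP-D3(BJ)/def2-SVP, and the energies are electronic; the geometries are those optimised in the gas phase, and a solvent model enters by single-point energies on them. This step's barrier is 28.5 kcal/mol in the gas phase and 22.6 kcal/mol in a conductor-like polarizable continuum model of acetonitrile: a change of -5.9 kcal/mol. Taking the 172 counted steps of the class together, the median of the shifts is -4.1 kcal/mol, and -6.8 kcal/mol to -0.6 kcal/mol is the span of eight in ten; this step, itself counted, lies within that span. As for a further step of this class, to get the barrier in the conductor-like model of acetonitrile, take 4.1 kcal/mol off the one in the gas phase; the margin on that is 3.5 kcal/mol (so far does the span reach from its median); no error of a continuum model is in that margin, only the spread of the shift; at 3.5 kcal/mol the margin is over half of the median's 4.1 kcal/mol: the rule says which way the barrier shifts rather than how far. Taking this step as the case, 28.5 kcal/mol less 4.1 kcal/mol is 24.4 kcal/mol; computed in the conductor-like model of acetonitrile, the barrier is 22.6 kcal/mol, so that 1.8 kcal/mol lies between the two, inside the margin; without the 4.1 kcal/mol of the rule the gap is 5.9 kcal/mol. On the same geometries the more reliable ωB97M-V/def2-TZVP gives this step a gas-phase barrier of 36.1 kcal/mol.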